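`C/[CH:3]=[N+:9](/C)[O-:8].CO[C:7]#[CH:2]`

Five atoms, C3, N9, O8, C2 and C7, make up the ring in which the bonds change, and the drawing puts them in place: `C/[CH:3]=[N+:9](/C)[O-:8].CO[C:7]#[CH:2]>>CO[C:7]1=[CH:2][O:8][N:9](C)[C@@H:3]1C`. Two bonds form, C3-C7 and O8-C2. C3-N9 drops to a single bond, and C7-C2, drawn triple on the left, is drawn double in the new ring. The step drawn here, read from left to right, is a 1,3-dipolar cycloaddition of a nitrone to an alkyne.

When I plan around a step like this, I ask how high its barrier is. One saddle point carries several correct numbers, though. What kind of energy is being quoted, and from which starting point is it counted?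

The setting, unless another is named: electronic energy, ωB97M-V/def2-TZVP//B3LYP-D3(BJ)/def2-SVP, the gas phase, with a barrier measured from the separated molecules. On that footing, the climb to the saddle point comes out as a 15.1 kcal/mol barrier at ωB97M-V/def2-TZVP//B3LYP-D3(BJ)/def2-SVP in the gas phase, in electronic energy, above the separated molecules. Next comes zero-point energy, with a 16.4 kcal/mol barrier at ωB97M-V/def2-TZVP//B3LYP-D3(BJ)/def2-SVP in the gas phase, in electronic energy with zero-point energy, above the separated molecules. For enthalpy, the calculation has a 15.6 kcal/mol barrier at ωB97M-V/def2-TZVP//B3LYP-D3(BJ)/def2-SVP in the gas phase, in enthalpy, above the separated molecules.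

Now free energy, where the harmonic treatment gives a 29.1 kcal/mol barrier at ωB97M-V/def2-TZVP//B3LYP-D3(BJ)/def2-SVP in the gas phase, in free energy (harmonic, 1 atm), above the separated molecules. A change of standard state brings a 27.2 kcal/mol barrier at ωB97M-V/def2-TZVP//B3LYP-D3(BJ)/def2-SVP in the gas phase, in free energy (harmonic, 1 M), above the separated molecules.

The soft vibrations can also be handled differently. Low modes after Grimme means that each vibration's entropy lies between that of a harmonic oscillator and that of a free rotor, the softer the vibration the closer to the rotor, while zero-point energy and enthalpy stay harmonic. Handled that way, the saddle point stands at a 29.3 kcal/mol barrier at ωB97M-V/def2-TZVP//B3LYP-D3(BJ)/def2-SVP in the gas phase, in free energy (low modes after Grimme, 1 atm), above the separated molecules. The other standard state brings a 27.4 kcal/mol barrier at ωB97M-V/def2-TZVP//B3LYP-D3(BJ)/def2-SVP in the gas phase, in free energy (low modes after Grimme, 1 M), above the separated molecules.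

From where is the barrier counted? The two partners also form a complex, and that minimum is a starting point of its own. Counted from there, the climb is a 20.5 kcal/mol barrier at ωB97M-V/def2-TZVP//B3LYP-D3(BJ)/def2-SVP in the gas phase, in electronic energy, above the complex of the two partners. The free-energy counterpart with Grimme's treatment is a 23.5 kcal/mol barrier at ωB97M-V/def2-TZVP//B3LYP-D3(BJ)/def2-SVP in the gas phase, in free energy (low modes after Grimme, 1 atm), above the complex of the two partners. Counted from the complex of the two partners the barrier in electronic energy at B3LYP-D3(BJ)/def2-SVP in the gas phase is 7.4 kcal/mol higher than counted from the separated molecules. Keep basis-set superposition in mind: with a double-zeta basis, partners that sit close use each other's basis functions, so the complex and the saddle point both come out a few kcal/mol too low relative to the separated molecules.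

Where does the step lead once the ring has closed? The path has a reaction energy of -44.7 kcal/mol at B3LYP-D3(BJ)/def2-SVP in the gas phase, in electronic energy, between the minima at the two ends of the path. The step has a reaction energy of -47.3 kcal/mol at ωB97M-V/def2-TZVP//B3LYP-D3(BJ)/def2-SVP in the gas phase, in electronic energy, between the minima at the two ends of the path.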